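A: Both paths leave from one molecule, `C[C@@H:8]1[C:7](=O)[CH:4]=[C:6]1c1cccnc1`. It holds a four-membered ring with a carbonyl group in it, a methyl group on one ring carbon and a pyridine ring on another.

B: Which ring bond goes?

A: C7-C8, between the carbonyl carbon and the carbon with the methyl group, breaks on both paths. The E-alkene path as drawn is `C[C@@H:8]1[C:7](=O)[CH:4]=[C:6]1c1cccnc1>>C/[CH:8]=[C:6](/c1cccnc1)[CH:4]=[C:7]=O`.

B: And the other ring bonds?

A: C4-C6 drops to a single bond. C7-C4 rises to a double bond, which gives the ketene end with the oxygen on C7. C6-C8 rises to a double bond as well. The pyridine ring stays on C6 and the methyl group stays on C8.

B: Then where do the paths part, if the bond changes are shared?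

A: At the alkene C6-C8. Each of its carbons carries two different groups, and two products can be drawn. The E-alkene is `C/[CH:8]=[C:6](/c1cccnc1)[CH:4]=[C:7]=O` and the Z-alkene is `C/[CH:8]=[C:6](\c1cccnc1)[CH:4]=[C:7]=O`.

B: The bond list alone separates nothing, then. Three questions stay open. What happens to C7-C8 on the way to each saddle point, how high is each barrier, and what sets the two transition states apart? What measure of a bond do we use?

A: For the breaking bond, the bond orders are of Wiberg's kind, in the IAO basis, at B3LYP-D3(BJ)/def2-SVP.

B: Take the E-alkene path. How far has C7-C8 come at its saddle point?

A: In the calculation, C7-C8 stands at 58% of its change in bond order at the E-alkene transition state.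

B: And on the other path, where the Z-alkene is being made?

A: There, C7-C8 stands at 56% of its change in bond order at the Z-alkene transition state.

B: Where does that put each saddle point along its path?

A: As for position, the transition state is central in both paths.

B: Now the energies, from the one reactant that both paths share. How are they counted?

A: For everything that comes next, the level is ωB97M-V/def2-TZVP//B3LYP-D3(BJ)/def2-SVP in the gas phase and the energies are given in electronic energy, unless something else is named; a barrier is counted from the reactant at its lowest located minimum.

B: How high are the two barriers?

A: Setting the two paths side by side, going from the E-alkene path to the Z-alkene path lowers the barrier in electronic energy above the reactant at its lowest located minimum at ωB97M-V/def2-TZVP//B3LYP-D3(BJ)/def2-SVP in the gas phase by 3.5 kcal/mol, from 31.3 kcal/mol to 27.8 kcal/mol.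

B: Which path does the calculation single out?

A: Of the two, the Z-alkene path is favoured over the E-alkene path, of the paths computed.

B: What separates the transition states? Start with the breaking bond. Does it differ between them?

A: For that bond, the share of its change in bond order that C7-C8 has made at the E-alkene transition state, 58%, and that at the Z-alkene transition state, 56%, are about the same.

B: Then the far end of each path. Do the two products stand apart in energy from the reactant?

A: For the two products, the reaction energy in electronic energy between the reactant and the product, each at its lowest located minimum at ωB97M-V/def2-TZVP//B3LYP-D3(BJ)/def2-SVP in the gas phase on the E-alkene path, 1.1 kcal/mol, and that on the Z-alkene path, 1.5 kcal/mol, are about the same.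

B: One last probe. What do the barriers look like at the level used for the geometries?

A: There, the barrier in electronic energy above the reactant at its lowest located minimum at B3LYP-D3(BJ)/def2-SVP in the gas phase on the E-alkene path, 28.4 kcal/mol, is higher than that on the Z-alkene path, 25.0 kcal/mol.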